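The structures as drawn settle the setting. The alkyne `O=[N+]([O-])[C:9]#[C:4]C(F)(F)F` carries a nitro group on C9 and a trifluoromethyl group on C4. The diene `[CH2:8]=[CH:5][C:2](=[CH2:3])C#N` carries a cyano group on C2, and the diene `[CH2:8]=[CH:5][C:2](=[CH2:3])C` carries a methyl group on that same atom. Only the group on C2 differs between the two reactions. No new bond reaches C2; the atom sits next to C3, the end of the diene that bonds to C9. The cyano member runs as `N#C[C:2]([CH:5]=[CH2:8])=[CH2:3].O=[N+]([O-])[C:9]#[C:4]C(F)(F)F>>N#C[C:2]1=[CH:5][CH2:8][C:4](C(F)(F)F)=[C:9]([N+](=O)[O-])[CH2:3]1`, and the methyl member runs as `C[C:2]([CH:5]=[CH2:8])=[CH2:3].O=[N+]([O-])[C:9]#[C:4]C(F)(F)F>>C[C:2]1=[CH:5][CH2:8][C:4](C(F)(F)F)=[C:9]([N+](=O)[O-])[CH2:3]1`. Both C3-C9 and C8-C4 form in the same step. The product holds a six-membered ring.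

The forecaster reasoned that two strong withdrawing groups left both C9 and C4 short of density, and that the barrier would depend on how well the diene could donate. It reasoned that the methyl group, a weak donor, would push a little density into C3 and C8. The forecaster expected the cyano group to drain density from those two atoms and to weaken the interaction with the alkyne. It argued that conjugation would stabilise the separated cyano diene, and that part of this stabilisation would be lost on the way to the transition state. The forecaster expected the methyl member to have the lower barrier and guessed a size for the gap.

The level is ωB97M-V/def2-TZVP//B3LYP-D3(BJ)/def2-SVP in the gas phase, the energies are given in electronic energy and a barrier is counted from the separated molecules, unless something else is named. On the ordering of the two members, the blind forecast that the methyl member would have the lower barrier holds: the barrier in electronic energy above the separated molecules at ωB97M-V/def2-TZVP//B3LYP-D3(BJ)/def2-SVP in the gas phase for the cyano member, 11.4 kcal/mol, is higher than that for the methyl member, 8.1 kcal/mol. The blind forecast of 3.0 kcal/mol for the gap by which the methyl member would lie below the other, both barriers taken in electronic energy above the separated molecules at ωB97M-V/def2-TZVP//B3LYP-D3(BJ)/def2-SVP in the gas phase, came out 0.3 kcal/mol too small, which counts as a hit. Going from the methyl group to the cyano group on C2, the barrier in electronic energy above the separated molecules at ωB97M-V/def2-TZVP//B3LYP-D3(BJ)/def2-SVP in the gas phase of the cyano member lies 3.3 kcal/mol above that of the methyl member.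

The transition states come next. By bond order is meant the Wiberg bond order in the IAO basis, by charge the IAO charge, at B3LYP-D3(BJ)/def2-SVP. In each member the reacting atoms form a ring of six atoms at the transition state. C3-C9 forms at C3, beside the varied group, and C8-C4 forms at the other end of the diene. At the transition state of the cyano member, C3-C9 and C8-C4 are about equally far along, and at the transition state of the methyl member, C8-C4 and C3-C9 are about equally far along. The transition state is early in both members. At C3, the atom beside the varied group, the charge on C3 at the transition state of the cyano member, -0.23 e, is more positive than that at the transition state of the methyl member, -0.26 e. The two members are about the same in the mean share of their change in bond order that the two forming bonds have made, the charge on C8, the charge on C4, the charge on C9 and the synchronicity, all at the transition state.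

Where the step ends can be read from the two products, each set against its separated molecules. For these, the reaction energy in electronic energy between the separate, relaxed molecules of the two sides at ωB97M-V/def2-TZVP//B3LYP-D3(BJ)/def2-SVP in the gas phase for the cyano member, -85.0 kcal/mol, is higher than that for the methyl member, -87.3 kcal/mol. One comparison remains, on the method that supplied the geometries. The barrier in electronic energy above the separated molecules at B3LYP-D3(BJ)/def2-SVP in the gas phase for the methyl member, 2.8 kcal/mol, is lower than that for the cyano member, 5.9 kcal/mol.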